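What could be seen in advance, and what stayed hidden? The forecaster had the drawn structures, the list of bonds that change, the level and the medium, and it had no number of the calculation. The reaction as drawn is `C=[C:9]([NH:4]C)[C@@:3](N)(O)[C:7]#N>>C=[C:9]=[C:3](N)O.C[NH:4][C:7]#N`. Read the left side atom by atom. C3 carries an amino group, a hydroxy group, the cyano group through C7, and the vinyl carbon C9. C9 carries a methylene end and the methylamino nitrogen N4. On the right stand two molecules: an allene with the amino and hydroxy groups on C3, and a second molecule in which N4 is bonded to the cyano carbon C7. So N4-C7 forms, C3-C7 breaks, N4-C9 breaks, and C3-C9 rises to a double bond. At the transition state the reacting atoms N4, C9, C3 and C7 form a ring of four atoms.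

What has to be judged from this drawing? Three things: the height of the barrier, the lengths of the two bonds at N4, and the place of the saddle point on the path.

The forecaster pictured a shift of the cyano group from carbon to nitrogen across the four-atom array. The forecaster reasoned that poor orbital overlap and two bonds breaking at once would add to the barrier. The forecaster thought that the amino and hydroxy groups on C3 would moderate it, because they should donate into an emerging empty orbital. The forecaster expected N4-C7 to be still long at the transition state, because a nitrile carbon should be attacked at long range. The forecaster expected N4-C9 to be moderately stretched at that point. The forecaster judged that the geometry would sit midway between reactant and products.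

Before any height is quoted, a convention: barriers are counted from the minimum at the reactant end of the path; unless something else is named they are given in electronic energy, in the gas phase, at M06-2X/def2-TZVP//B3LYP-D3(BJ)/def2-SVP. How do the two ends of the path compare? The calculation assigns the step a 25.8 kcal/mol reaction energy in electronic energy between the minima at the two ends of the path at M06-2X/def2-TZVP//B3LYP-D3(BJ)/def2-SVP in the gas phase. And how high does the saddle point stand? Keeping the structures of the saddle point and of the minima on both sides as B3LYP-D3(BJ)/def2-SVP gave them, the barrier in electronic energy above the minimum at the reactant end of the path in the gas phase is 86.0 kcal/mol at B3LYP-D3(BJ)/def2-SVP, 92.1 kcal/mol at ωB97M-V/def2-TZVP and 93.3 kcal/mol at M06-2X/def2-TZVP. The blind forecast of 38.0 kcal/mol for the barrier in electronic energy above the minimum at the reactant end of the path at M06-2X/def2-TZVP//B3LYP-D3(BJ)/def2-SVP in the gas phase came out 55.3 kcal/mol too low.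

Which bonds move in that saddle point? The structure has a single imaginary frequency of 475i cm-1. N4-C9 makes up 69% of the stretching of the three forming and breaking bonds in the imaginary mode, and C3-C7 makes up 27% of the stretching of the three forming and breaking bonds in the imaginary mode. N4-C7 makes up 4% of the stretching of the three forming and breaking bonds in the imaginary mode.

Lengths come next, one bond at a time. What does the new bond to the cyano carbon look like? For this forming bond the path shows an N4-C7 distance of 1.33 Å at the product end of the path and an N4-C7 distance of 1.47 Å at the transition state. The forecast of 2.00 Å for N4-C7 came out 0.53 Å too long.

And the bond that the nitrogen gives up? The optimised structures show an N4-C9 distance of 1.38 Å at the reactant end of the path and an N4-C9 distance of 2.13 Å at the transition state. The forecast of 1.75 Å for N4-C9 came out 0.38 Å too short.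

One length remains, that of the bond the cyano group leaves. Here the path has a C3-C7 distance of 1.50 Å at the reactant end of the path and a C3-C7 distance of 1.69 Å at the transition state.

What remains is the place of the saddle point on the path, and for that question a definition comes in: the bond orders are of Wiberg's kind, in the IAO basis and the charges are IAO charges, at B3LYP-D3(BJ)/def2-SVP. The computed structure has an N4-C7 bond order of 0.90 at the transition state, a C3-C7 bond order of 0.65 and an N4-C9 bond order of 0.37. The allene bond shows a C3-C9 bond order of 1.15. Set against the two breaking bonds, the bond order of N4-C9 at the transition state, 0.37, is smaller than that of C3-C7, 0.65.

What do these orders come to as progress? N4-C7 has covered 72% of the way to its product bond order at the transition state, and N4-C9 has covered 69% of the way to its product bond order. N4-C7 and N4-C9 are about equally far along at the transition state. C3-C7 has covered 32% of the way to its product bond order at the transition state. Along the path C3-C7 lags behind N4-C9, and along the path C3-C7 lags behind N4-C7. The same structure is assigned a synchronicity of 0.78 at the transition state. The path runs in one stage.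

Where does that leave the saddle point? On average the three forming and breaking bonds stand at 58% of their change in bond order at the transition state. The blind forecast that the transition state would be central holds: the saddle point is central.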